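Let us begin with what the forecaster could see: the two structures, the bonds that change, the level, the medium and what was asked. It could see no number of the calculation, so everything it wrote down came from the drawing. We put the same drawing on the board: `c1ccc([N-:4][N+:5]#[CH:3])cc1.C[C:7]#[C:6]C(F)F>>C[c:7]1[n:4](-c2ccccc2)[n:5][cH:3][c:6]1C(F)F`.

As drawn, from left to right, this step is a 1,3-dipolar cycloaddition of a nitrile imine to an alkyne.

Partner A is `[CH:3]#[N+:5][N-:4]c1ccccc1`, which bears C3, N4 and N5, and partner B is `C[C:7]#[C:6]C(F)F`, which bears C6 and C7. Look at the first structure. C3 carries one hydrogen and is joined to N5 by a triple bond. N5 carries the formal positive charge. N4 carries the formal negative charge and the phenyl ring. In the second structure C6 and C7 share the triple bond, with the difluoromethyl group on C6 and the methyl group on C7. In the product C3-C6 and N4-C7 are new bonds, and C7, N4, N5, C3 and C6 make up a five-membered ring.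

Now we turn to the forecaster's reasoning. The forecaster pictured the nitrogen end as electron rich, since the phenyl group on N4 should hold negative charge. It reasoned that the filled orbital of the dipole should do the main work against the empty orbital of the alkyne. It reasoned that the difluoromethyl group should pull electron density from C6 and make that carbon the electrophilic one, which is probably a mistake, since such a group usually makes the far carbon, here C7, the more electrophilic. It reasoned that the methyl group on C7 should donate mildly. It concluded that both effects should push the same way. Therefore the forecaster expected C3-C6 to be clearly shorter than N4-C7 at the transition state, and it guessed a definite length for each.

For the energy, the forecaster reasoned that a reactive dipole and an activated alkyne should keep the barrier above the complex down. It thought that the internal alkyne would cost a little against a terminal one. It guessed a single figure from these considerations. The forecaster concluded that long new bonds and an alkyne still hardly bent should place the transition state early on the way to the product.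

Now we leave that reasoning on the board and turn to the calculation, one quantity at a time. The search ends at a saddle point with a single imaginary frequency of 327i cm-1, and along the path the bonds change in one stage. The motion across that saddle point is shared out between the new bonds: C3-C6 makes up 81% of the stretching of the two forming bonds in the imaginary mode, and N4-C7 makes up 19% of the stretching of the two forming bonds in the imaginary mode.

We take the new carbon-carbon bond and read the distance from the optimised structure, which has C3-C6 measuring 2.29 Å at the transition state. The forecast of 2.20 Å for C3-C6 was 0.09 Å too short, which counts as a hit. For the nitrogen-carbon contact the same structure has N4-C7 measuring 2.55 Å. The forecast of 2.55 Å for N4-C7 was exactly right, which counts as a hit. To see where these two distances are heading, we write down the finished ring, with C3-C6 measuring 1.42 Å at the product end of the path and N4-C7 measuring 1.37 Å.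

Distances are one measure, and electron sharing between atoms is another. Charges are IAO charges and bond orders are Wiberg bond orders in the IAO basis, at B3LYP-D3(BJ)/def2-SVP. The new bonds show a bond order of 0.22 for C3-C6 at the transition state and a bond order of 0.15 for N4-C7. The bonds already present in the partners carry a bond order of 1.43 for N5-N4, a bond order of 2.14 for C3-N5 and a bond order of 2.55 for C6-C7. Set against the whole path, C3-C6 stands at 17% of its change in bond order, and N4-C7 stands at 12% of its change in bond order. On average the two forming bonds stand at 14% of their change in bond order. The pair also has one joint figure, a synchronicity of 0.82 at the transition state. On where the saddle point lies, the blind forecast that the transition state would be early holds: the saddle point is early.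

That leaves the energies, and we need to fix the convention on the board. What follows is electronic energy at PBE0-D3(BJ)/def2-TZVP on geometries from B3LYP-D3(BJ)/def2-SVP in the gas phase, with each barrier counted from the complex of the two partners, wherever nothing else is named. Across the whole step the calculation finds a reaction energy of -107.6 kcal/mol at PBE0-D3(BJ)/def2-TZVP//B3LYP-D3(BJ)/def2-SVP in the gas phase, in electronic energy, between the minima at the two ends of the path. For the climb to the saddle point it gives a barrier of 8.4 kcal/mol at PBE0-D3(BJ)/def2-TZVP//B3LYP-D3(BJ)/def2-SVP in the gas phase, in electronic energy, above the complex of the two partners. The blind forecast of 12.5 kcal/mol for the barrier in electronic energy above the complex of the two partners at PBE0-D3(BJ)/def2-TZVP//B3LYP-D3(BJ)/def2-SVP in the gas phase was 4.1 kcal/mol too high.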